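In `[CH:4]#[N+:5][CH2-:7].C/[N:1]=[CH:3]/CC(F)F>>C[N:1]1[CH2:7][N:5]=[CH:4][C@H:3]1CC(F)F`, C4 carries one hydrogen and is triple-bonded to the positively charged nitrogen N5, and N5 also holds C7, a methylene end with a formal negative charge. On the other partner, N1 carries a methyl group and is double-bonded to C3. C3 carries one hydrogen and a chain of two carbons with both fluorines on the outer carbon. Two bonds form, C4-C3 and C7-N1, while C3-N1 drops to a single bond and C4-N5 drops to a double bond. The product holds a ring of five atoms. The step drawn here, read from left to right, is a 1,3-dipolar cycloaddition of a nitrile ylide to an imine.

How high is the barrier to this step, and how far does that number shift from one level of theory to another? And how large is the reaction energy at each level?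

The saddle point and the minima on both sides were optimised at B3LYP-D3(BJ)/def2-SVP, and every other level here is a single point on those structures. Unless something else is named, an energy here is an electronic energy at B3LYP-D3(BJ)/def2-SVP in the gas phase, and a barrier is counted from the separated molecules.

Take the shifts before the barriers. The opening comparison is with a level that has no dispersion term and has another basis set. Set against B3LYP-D3(BJ)/def2-SVP, B3LYP/6-31G(d)//B3LYP-D3(BJ)/def2-SVP raises the barrier, counted from the separated molecules, by 5.0 kcal/mol, both in electronic energy in the gas phase. Then comes the dispersion term alone. At B3LYP-D3(BJ)/def2-SVP, in electronic energy, the D3(BJ) dispersion term lowers the barrier, counted from the separated molecules, by 6.9 kcal/mol. The next two levels share one functional and differ in basis set. Set against B3LYP-D3(BJ)/def2-SVP, M06-2X/6-311+G(d,p)//B3LYP-D3(BJ)/def2-SVP moves the barrier, counted from the separated molecules, by 0.7 kcal/mol, which counts as about the same, both in electronic energy in the gas phase. On the second basis set, set against B3LYP-D3(BJ)/def2-SVP, M06-2X/6-31G(d)//B3LYP-D3(BJ)/def2-SVP moves the barrier, counted from the separated molecules, by 0.5 kcal/mol, which counts as about the same, both in electronic energy in the gas phase. The remaining level brings in yet another functional. Set against B3LYP-D3(BJ)/def2-SVP, ωB97X-D/def2-TZVP//B3LYP-D3(BJ)/def2-SVP raises the barrier, counted from the separated molecules, by 3.3 kcal/mol, both in electronic energy in the gas phase.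

With the shifts in hand, what are the barriers themselves? Keeping the structures of the saddle point and of the minima on both sides as B3LYP-D3(BJ)/def2-SVP gave them, the barrier in electronic energy above the separated molecules in the gas phase is 3.7 kcal/mol at B3LYP-D3(BJ)/def2-SVP, 8.7 kcal/mol at B3LYP/6-31G(d), 10.6 kcal/mol at B3LYP/def2-SVP, 4.4 kcal/mol at M06-2X/6-311+G(d,p), 3.2 kcal/mol at M06-2X/6-31G(d) and 7.0 kcal/mol at ωB97X-D/def2-TZVP.

Now the other end of the step, where the ring stands closed. Taking the levels in the same order, the calculation starts from a reaction energy of -61.4 kcal/mol in electronic energy between the separate, relaxed molecules of the two sides at B3LYP-D3(BJ)/def2-SVP in the gas phase. Next come a reaction energy of -57.1 kcal/mol in electronic energy between the separate, relaxed molecules of the two sides at B3LYP/6-31G(d)//B3LYP-D3(BJ)/def2-SVP in the gas phase and a reaction energy of -54.7 kcal/mol in electronic energy between the separate, relaxed molecules of the two sides at B3LYP/def2-SVP//B3LYP-D3(BJ)/def2-SVP in the gas phase. The following pair is a reaction energy of -66.1 kcal/mol in electronic energy between the separate, relaxed molecules of the two sides at M06-2X/6-311+G(d,p)//B3LYP-D3(BJ)/def2-SVP in the gas phase and a reaction energy of -70.7 kcal/mol in electronic energy between the separate, relaxed molecules of the two sides at M06-2X/6-31G(d)//B3LYP-D3(BJ)/def2-SVP in the gas phase. The series closes with a reaction energy of -65.0 kcal/mol in electronic energy between the separate, relaxed molecules of the two sides at ωB97X-D/def2-TZVP//B3LYP-D3(BJ)/def2-SVP in the gas phase.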